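`[CH2:4]=[S+:7][O-:3].FC(F)[C:1]1=[CH:9]CCC1`

Two bonds have to be made in this step, C4-C9 and O3-C1, and C4-S7 and C9-C1 each drop to a single bond: `[CH2:4]=[S+:7][O-:3].FC(F)[C:1]1=[CH:9]CCC1>>FC(F)[C@:1]12CCC[C@H:9]1[CH2:4][S:7][O:3]2`. As drawn, from left to right, this step is a 1,3-dipolar cycloaddition of a sulfine (a thiocarbonyl oxide) to an alkene. The group on the reacting carbon of the ring sits under the dipole's middle atom, and the ring that holds the reacting double bond points away from that atom.

The dipole `[CH2:4]=[S+:7][O-:3]` is a chain of three atoms. One end is C4, a methylene carbon doubly bonded to S7. The other end is O3, which is singly bonded to S7 and carries the formal negative charge. S7, the middle atom, carries the formal positive charge. The second partner, `FC(F)[C:1]1=[CH:9]CCC1`, is a ring of five carbon atoms with one double bond and a difluoromethyl group on that double bond. C1 and C9 are the two ends of the double bond: C1 bears the difluoromethyl group and C9 bears one hydrogen, and the remaining three ring atoms are methylene carbons.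

The product `FC(F)[C@:1]12CCC[C@H:9]1[CH2:4][S:7][O:3]2` has C4 bonded to C9 and O3 bonded to C1, so a new ring closes through C1, C9, C4, S7 and O3. Both rings of the product have five members. The old ring and the new ring share C9-C1. C1 carries no hydrogen in the product, and C9 keeps its one hydrogen. No atom of the product carries a formal charge.

From these structures the reaction can now be followed along its path. Barriers are counted from the complex of the two partners; unless something else is named they are given in electronic energy, in the gas phase, at B3LYP-D3(BJ)/def2-SVP. The bond orders are of Wiberg's kind, in the IAO basis.

Where on the path does the transition state lie? The transition state comes at 39% of the stretch of the path in which the bonds change. The atoms to look at there are C4 with C9 and O3 with C1: at 39% of the stretch of the path in which the bonds change the electronic energy at B3LYP-D3(BJ)/def2-SVP in the gas phase is 13.2 kcal/mol above the complex of the two partners, with C4-C9 at 2.21 Å (bond order 0.39), O3-C1 at 2.25 Å (0.25).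

How high is the barrier? The calculation gives a barrier in electronic energy above the complex of the two partners at B3LYP-D3(BJ)/def2-SVP in the gas phase that comes to 13.2 kcal/mol. Beside it stands a barrier in electronic energy above the complex of the two partners at ωB97M-V/def2-TZVP//B3LYP-D3(BJ)/def2-SVP in the gas phase that comes to 21.5 kcal/mol.

How far have the two forming bonds come at the transition state, counted as a pair? The two forming bonds have made 32% of their change in bond order at the transition state, on average: by that measure (under 40% early, over 60% late) it is early; where it lies on the way, in per cent of the stretch, is another measure. The path has a single stage.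

Then the view returns to C4 and C9 and to O3 and C1: at 75% of the stretch of the path in which the bonds change the electronic energy at B3LYP-D3(BJ)/def2-SVP in the gas phase is 7.6 kcal/mol below the complex of the two partners, with C4-C9 at 1.74 Å (bond order 0.88), O3-C1 at 1.92 Å (0.65). The point at 75% of that stretch is not the path's end: its energy stands 33.3 kcal/mol above the minimum at the product end of the path. The step has a reaction energy of -40.9 kcal/mol in electronic energy between the minima at the two ends of the path at B3LYP-D3(BJ)/def2-SVP in the gas phase. The def2-SVP basis is too small for the bonds of oxidised sulfur. On the same geometries the more reliable ωB97M-V/def2-TZVP gives this step a reaction energy of -34.6 kcal/mol.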